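`O=[C:3]=[C:1](F)F.CC[C:9]#[C:4]OC(F)(F)F`

This case begins with what the two structures carry on their reacting atoms. In the ketene, C1 bears two fluorine atoms and C3 bears a doubly bonded oxygen atom, and C1 and C3 are joined by a double bond. In the alkyne, C9 bears an ethyl group and C4 bears a trifluoromethoxy group through its oxygen atom, and C4 and C9 are joined by a triple bond. The two ends of the alkyne are therefore distinct, and so are the two carbons of the ketene. The reaction as drawn is `O=[C:3]=[C:1](F)F.CC[C:9]#[C:4]OC(F)(F)F>>CC[C:9]1=[C:4](OC(F)(F)F)[C:3](=O)[C:1]1(F)F`.

As drawn, from left to right, this step is a [2+2] cycloaddition of a ketene with an alkyne to a cyclobutenone.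

Two bonds form, C1-C9 and C3-C4. The drawing pairs the fluorinated carbon C1 with the ethyl-bearing carbon C9, and the carbonyl carbon C3 with the oxygen-bearing carbon C4. In the same step C1-C3 drops to a single bond, and C4-C9 is drawn as a double bond in the product. The product holds a four-membered ring. The ethyl group and the trifluoromethoxy group change none of their own bonds as drawn, and both stay on that ring, while the oxygen on C3 remains a carbonyl oxygen.

The drawing settles the connectivity and leaves the path open. For the bonds along that path, by bond order is meant the Wiberg bond order in the IAO basis. What follows is electronic energy at B3LYP-D3(BJ)/def2-SVP in the gas phase, with each barrier counted from the complex of the two partners, wherever nothing else is named.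

Do C1-C9 and C3-C4 change together, or one after the other? Along the path C1-C9 lags behind C3-C4. The path runs in two stages through a single transition state, with no minimum between them.

Where does the transition state lie on that path? The transition state is reached at 12% of the stretch of the path in which the bonds change. And which of the two new bonds has come further there? At the transition state, C1-C9 is less advanced than C3-C4.

The pairs to inspect are C1 with C9 and C3 with C4. 12% into the stretch of the path in which the bonds change, the electronic energy at B3LYP-D3(BJ)/def2-SVP in the gas phase stands at 7.8 kcal/mol above the complex of the two partners; C1-C9 is 2.84 Å long (bond order 0.07), C3-C4 is 2.00 Å long (0.31).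

How high is the barrier that this step has to pass? The calculation arrives at a barrier that comes to 7.8 kcal/mol above the complex of the two partners, in electronic energy at B3LYP-D3(BJ)/def2-SVP in the gas phase. Beside it stands a barrier that comes to 10.3 kcal/mol above the complex of the two partners, in electronic energy at ωB97M-V/def2-TZVP//B3LYP-D3(BJ)/def2-SVP in the gas phase.

The bond to follow next is C1-C9, between the fluorinated carbon and the ethyl-bearing carbon, with C3-C4 read beside it. 99% into the stretch of the path in which the bonds change, the electronic energy at B3LYP-D3(BJ)/def2-SVP in the gas phase stands at 42.4 kcal/mol below the complex of the two partners; C1-C9 is 1.66 Å long (bond order 0.88), C3-C4 is 1.47 Å long (0.98). From the point at 99% of that stretch the energy has 37.8 kcal/mol yet to fall to the minimum at the product end of the path. The calculation gives a reaction energy that comes to -80.2 kcal/mol between the minima at the two ends of the path, in electronic energy at B3LYP-D3(BJ)/def2-SVP in the gas phase.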